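Frontier orbital energies open the reading of this step, `C[C-:3](C)[N+:9]#[CH:7].C[N:5]=[CH2:2]>>C[C:3]1(C)[N:9]=[CH:7][CH2:2][N:5]1C`, and the two reactants need names for them: partner A is `[CH:7]#[N+:9][C-:3](C)C`, which bears C3, C7 and N9, and partner B is `[CH2:2]=[N:5]C`, which bears C2 and N5. The calculation places the HOMO of partner A at -5.3 eV at B3LYP-D3(BJ)/def2-SVP and the LUMO of partner A at -0.1 eV at B3LYP-D3(BJ)/def2-SVP. Partner B has the HOMO of partner B at -6.9 eV at B3LYP-D3(BJ)/def2-SVP and the LUMO of partner B at -0.3 eV at B3LYP-D3(BJ)/def2-SVP. Which pairing of an occupied with an empty orbital lies closer? The gap from the HOMO of partner A to the LUMO of partner B at B3LYP-D3(BJ)/def2-SVP, 5.0 eV, is smaller than the gap from the HOMO of partner B to the LUMO of partner A at B3LYP-D3(BJ)/def2-SVP, 6.8 eV.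

The step drawn here, read from left to right, is a 1,3-dipolar cycloaddition of a nitrile ylide to an imine.

In partner A, N9 carries the formal positive charge and a triple bond to C7, which bears one hydrogen. C3 carries the formal negative charge, is singly bonded to N9 and bears two methyl groups. In partner B, the methylene carbon C2 is double bonded to N5, which bears a methyl group. Two bonds form: C7-C2 and C3-N5. C2-N5 drops to a single bond, and C7-N9 drops to a double bond. The product is a five-membered ring.

How long are the two new bonds at the saddle point, how far has each come, and where between the partners and the product does that place the structure? Does the change run through one stage or through an intermediate? The optimised structure has 2.25 Å for C7-C2 and 2.44 Å for C3-N5 at the transition state. The ring closes with C7-C2 at 1.51 Å at the product end of the path and C3-N5 at 1.48 Å. By bond order is meant the Wiberg bond order in the IAO basis, by charge the IAO charge, at B3LYP-D3(BJ)/def2-SVP. The bond order of C7-C2 at the transition state, 0.32, is larger than that of C3-N5, 0.19. C7-C2 has made 30% of its change in bond order at the transition state, and C3-N5 has made 19% of its change in bond order. For the bonds already present in the partners, the saddle point has C2-N5 with a bond order of 1.67 and N9-C3 with a bond order of 1.47. On average the two forming bonds stand at 25% of their change in bond order, and the saddle point is early. The path runs in one stage.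

Where does charge collect as the partners meet? On partner B, the path runs from -0.27 e on N5 at the reactant end of the path to -0.35 e on N5 at the transition state. On partner A, it runs from -0.25 e on C7 at the reactant end of the path to -0.14 e on C7 at the transition state.

How high is the climb to this saddle point? Unless something else is named, barriers are counted from the separated molecules and given in free energy (low modes after Grimme, 1 M), in the gas phase, at ωB97M-V/def2-TZVP//B3LYP-D3(BJ)/def2-SVP. The calculation gives a 15.0 kcal/mol barrier at ωB97M-V/def2-TZVP//B3LYP-D3(BJ)/def2-SVP in the gas phase, in free energy (low modes after Grimme, 1 M), above the separated molecules. For the complete step, the computed result is a -50.6 kcal/mol reaction energy at ωB97M-V/def2-TZVP//B3LYP-D3(BJ)/def2-SVP in the gas phase, in free energy (low modes after Grimme, 1 M), between the separate, relaxed molecules of the two sides.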